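`N#C[C@H]1C[C@H:9]2C[N:6]12`

The ring of three atoms in which the bonds change, formed at the saddle point by N6, C9 and H9, belongs to the reaction `N#C[C@H]1C[C@H:9]2C[N:6]12>>N#C[C@H]1C[C-:9]2C[NH+:6]12`. In this step, as in every member of its class, a hydrogen-nitrogen bond forms and a carbon-hydrogen bond breaks; the members are steps that start from one molecule, all from two public data sets and recomputed here. Of a structure only the changing bonds, and which of them have an atom in common, decide on membership; 9 non-hydrogen atoms is the largest member's size. The reactant `N#C[C@H]1C[C@H]2CN21` is a bicyclic amine with five ring atoms and one cyano group. In its labelled form, `N#C[C@H]1C[C@H:9]2C[N:6]12`, N6 is a tertiary ring nitrogen: it carries no hydrogen and is bonded to three carbons, namely C9, a methylene carbon and the ring carbon that bears the cyano group. C9 is bonded to N6, to two methylene carbons and to H9. These two atoms are the bridgeheads of the bicycle. The bond C9-N6 is shared by a three-membered ring, closed through one methylene carbon, and a four-membered ring, closed through the other methylene carbon and the cyano-bearing carbon. In this step the C9-H9 bond breaks and the N6-H9 bond forms, with H9 remaining within the one molecule. The product `N#C[C@H]1C[C-]2C[NH+]21`, labelled `N#C[C@H]1C[C-:9]2C[NH+:6]12`, has the former H9 on N6, which now bears a positive charge as drawn, while C9, now bonded to three atoms, bears a negative charge as drawn. The two formal charges stand on directly bonded atoms and cancel over the molecule. The two barriers are taken from the minimum at the reactant end of the path; one level serves throughout, B3LYP-D3(BJ)/def2-SVP, for geometries and harmonic frequencies too; free energies are for an ideal gas at 1 atm, 298.15 K; in this class one molecule passes through the saddle point. Three terms lead from the electronic barrier to the free energy of activation: zero-point energy, thermal enthalpy, and minus the temperature times the entropy, each as a change. For this step the calculation gives 62.5 kcal/mol in electronic energy and 59.5 kcal/mol in free energy: its correction is -3.0 kcal/mol. Over 197 counted steps of the class: a median correction of -3.7 kcal/mol, -4.4 kcal/mol to -3.0 kcal/mol for four in five; this step's correction lies at the upper end of that range. The rule to carry over: electronic barrier less 3.7 kcal/mol gives the barrier in free energy, within 0.7 kcal/mol for at least four in five counted steps. Checked on this step itself: 58.8 kcal/mol from the rule, 59.5 kcal/mol from the calculation, a distance of 0.7 kcal/mol, inside the margin.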